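`COc1ccc(-[c:2]2[n:1][n:4][cH:3][n:5][n:10]2)cc1.[CH:7]#[CH:11]`

Student: Which bonds change when acetylene adds to this ring?

Tutor: Two bonds have to be made, C2-C7 and C3-C11, and none is drawn as breaking; the reaction as drawn is `COc1ccc(-[c:2]2[n:1][n:4][cH:3][n:5][n:10]2)cc1.[CH:7]#[CH:11]>>COc1ccc([C@:2]23[N:1]=[N:4][C@H:3]([N:5]=[N:10]2)[CH:11]=[CH:7]3)cc1`. Let us read the left side atom by atom. The six-membered ring holds C2, N1, N4, C3, N5 and N10. C2 carries the methoxyphenyl group and C3 carries a hydrogen. C2 and C3 are linked through N1 and N4 on one side and through N10 and N5 on the other. C7 and C11 are the two carbons of the alkyne, each with its hydrogen.

As drawn, from left to right, this step is a Diels-Alder reaction of an azine with an alkyne.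

Now read the right side. C7 is bonded to C2, C11 is bonded to C3, and the ring of the azine is bridged by the new two-carbon link. C2-N1, C2-N10, N4-C3 and N5-C3 each drop to a single bond. N1-N4 and N10-N5 each rise to a double bond. C7-C11 drops from a triple to a double bond. C2 and C3 each carry four single bonds in the drawing of the product.

That is the bookkeeping of the drawing; what it leaves open is the energy of the journey. Next we walk along the path from the reactant end to the product end, and for that we need two conventions. Here the level is B3LYP-D3(BJ)/def2-SVP in the gas phase, energies are told in electronic energy and a barrier is measured from the complex of the two partners, save where something else is named. By bond order is meant the Wiberg bond order in the IAO basis. The path has a single stage.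

Watch the distance between C2 and C7 and the distance between C3 and C11. 26% into the stretch of the path in which the bonds change, the electronic energy at B3LYP-D3(BJ)/def2-SVP in the gas phase stands at 16.1 kcal/mol above the complex of the two partners; C2-C7 is 2.39 Å long (bond order 0.14), C3-C11 is 2.27 Å long (0.18).

Where does the transition state lie? The transition state comes at 43% of the stretch of the path in which the bonds change.

How high does it stand? The calculation finds a barrier of 19.6 kcal/mol above the complex of the two partners, in electronic energy at B3LYP-D3(BJ)/def2-SVP in the gas phase. Beside it stands a barrier of 21.4 kcal/mol above the complex of the two partners, in electronic energy at ωB97M-V/def2-TZVP//B3LYP-D3(BJ)/def2-SVP in the gas phase.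

Is that transition state early or late? Early or late is judged here by the bond orders: on average the two forming bonds have come 33% of their way at the transition state (early under 40%, late over 60%), which makes it early; the place on the way, in per cent of the stretch, is a second measure.

Now return to C2-C7 and C3-C11, the pair of new bonds. 98% into the stretch of the path in which the bonds change, the electronic energy at B3LYP-D3(BJ)/def2-SVP in the gas phase stands at 26.6 kcal/mol below the complex of the two partners; C2-C7 is 1.61 Å long (bond order 0.95), C3-C11 is 1.53 Å long (1.00).

Note that the point at 98% of that stretch is not the path's end: its energy stands 4.4 kcal/mol above the minimum at the product end of the path. The step has a -31.0 kcal/mol reaction energy between the minima at the two ends of the path, in electronic energy at B3LYP-D3(BJ)/def2-SVP in the gas phase.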